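In the reactant `[H]/N=[C:9](/C)[CH:4](N)[C:8](C)=[O:7]` the carbon C4 carries three groups besides its hydrogen: an amino group, the imine carbon C9, and the ketone carbon C8. C9 itself bears a methyl group and is doubly bonded to a nitrogen that holds one hydrogen. C8 bears a methyl group and the carbonyl oxygen O7. In the product `[H]/N=[C:9](/C)[O:7]/[C:8](C)=[CH:4]/N` the same C9, with its methyl group and its imine nitrogen unchanged, is attached to O7. The C9-O7 bond forms and the C9-C4 bond breaks. C8-O7 drops to a single bond, and C8-C4 rises to a double bond, with the amino group now standing on one end of that double bond. The reacting atoms C9, C4, C8 and O7 form a ring of four atoms at the transition state.

From the structures alone, the forecaster pictured C9 bridging C4 and O7 in a single four-membered arrangement. It reasoned that nothing drawn points to an intermediate, so the path should run in one stage. The forecaster argued that a strong carbon-carbon bond would have to stretch while the new carbon-oxygen bond was still weak, so the cleavage was expected to run ahead of the bond formation. The transition state was expected to be central. The forecaster thought that a four-centre shift of this kind should be costly, and it reasoned that the nitrogen donors would soften the cost.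

Two conventions are needed to follow the path: unless something else is named, an energy here is an electronic energy at B3LYP-D3(BJ)/def2-SVP in the gas phase, and a barrier is counted from the minimum at the reactant end of the path, and by bond order is meant the Wiberg bond order in the IAO basis.

The place to look near the reactant end is the gap between C9 and O7, set against the bond that still ties C9 to C4. 1% into the stretch of the path in which the bonds change, the electronic energy at B3LYP-D3(BJ)/def2-SVP in the gas phase stands at 17.8 kcal/mol above the minimum at the reactant end of the path; C9-O7 is 2.36 Å long (bond order 0.03), C9-C4 is 1.66 Å long (0.88).

Where along the stretch does the top of the path lie? In the calculation, the transition state comes at 60% of the stretch of the path in which the bonds change. At that place, C9-C4 is further along than C9-O7 at the transition state. The two bonds can also be located separately on the path: C9-C4 is half changed at 52% of the stretch of the path in which the bonds change, and C9-O7 is half changed at 63% of that stretch. On the sequence of the two, the blind forecast that C9-C4 would change before C9-O7 along the path has the numbers leaning in its favour: they put C9-C4 ahead, though not by enough on every measure for a firm call. As to where the saddle point sits, the forecast that the transition state would be central holds: judged by how far the bond changes have come, the transition state is central.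

Beyond the top, the same two contacts of C9 are again what to inspect, now on the product side. 77% into the stretch of the path in which the bonds change, the electronic energy at B3LYP-D3(BJ)/def2-SVP in the gas phase stands at 46.9 kcal/mol above the minimum at the reactant end of the path; C9-O7 is 1.66 Å long (bond order 0.73), C9-C4 is 2.27 Å long (0.11). The blind forecast that the path would run in one stage holds: along the path the bonds change in one stage.

There remains the height of the climb. The path's own level yields a 58.7 kcal/mol barrier in electronic energy above the minimum at the reactant end of the path at B3LYP-D3(BJ)/def2-SVP in the gas phase. A single-point energy on the same geometries gives a 63.6 kcal/mol barrier in electronic energy above the minimum at the reactant end of the path at ωB97M-V/def2-TZVP//B3LYP-D3(BJ)/def2-SVP in the gas phase. Regarding the height, the blind forecast of 40.0 kcal/mol for the barrier in electronic energy above the minimum at the reactant end of the path at B3LYP-D3(BJ)/def2-SVP in the gas phase lies 18.7 kcal/mol under the calculated value.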